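How far have the bonds of this step moved by the time the system reaches its transition state, and where does that point lie in energy?

The step as drawn: `C1C[C:3](=[O+:1][O-:7])C1.Fc1ccc(C[SH:8])cc1>>Fc1ccc(C[S:8][C:3]2([O:1][OH:7])CCC2)cc1`. The step drawn here, read from left to right, is an addition of the S-H bond of a single thiol molecule across a carbonyl oxide, computed in the gas phase. Here partner A is `[O-:7][O+:1]=[C:3]1CCC1`, which bears O1, C3 and O7, and partner B is `Fc1ccc(C[SH:8])cc1`, which bears H8 and S8.

Reading the structures first. In partner A, C3 is a member of a four-membered ring and carries a double bond to O1. O1 holds the formal plus charge, and O7, bonded to O1, holds the formal minus charge. In partner B, S8 carries H8 and a methylene group, and that methylene group is attached to a benzene ring with a fluorine at the para position. In the product, C3 holds both S8 and O1, and O7 carries the former H8. Two bonds form, C3-S8 and O7-H8, and S8-H8 breaks. C3-O1 drops to a single bond.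

Open questions: does all of this happen in one event, or is there an intermediate on the way? Which partner gives electrons? What does it cost to bend each partner into shape?

On the first question, the path has a single stage.

Now the geometry. Partner B comes in with an S8-H8 distance of 1.38 Å at the reactant end of the path. The transition state shows C3-S8 at 2.76 Å and O7-H8 at 1.51 Å and S8-H8 at 1.47 Å at the transition state. The product end of the path has a C3-S8 distance of 1.86 Å at the product end of the path and an O7-H8 distance of 0.98 Å.

How far has each bond come? For that, the bond orders are of Wiberg's kind, in the IAO basis and the charges are IAO charges, at B3LYP-D3(BJ)/def2-SVP. The optimised transition state has C3-S8 with a bond order of 0.19 at the transition state, O7-H8 with a bond order of 0.24 and S8-H8 with a bond order of 0.72. Partner A shows C3-O1 with a bond order of 1.44. Measured against the full path, the three forming and breaking bonds have made 20% of their change in bond order on average. Where between reactant and product does that leave it? This is an early transition state.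

Does H8 leave S8 in step with reaching O7? Along the path O7-H8 and S8-H8 change together, and at the transition state, O7-H8 and S8-H8 are about equally far along. And how does the new bond to carbon compare with the breaking one? At the transition state, S8-H8 and C3-S8 are about equally far along.

Which way do electrons go? Partner A has given up 0.03 e of charge at the transition state, and partner B has taken up 0.03 e of charge at the transition state. On the orbital side, the gap from the HOMO of partner A to the LUMO of partner B at B3LYP-D3(BJ)/def2-SVP, 5.3 eV, is larger than the gap from the HOMO of partner B to the LUMO of partner A at B3LYP-D3(BJ)/def2-SVP, 4.5 eV.

Energies next: the level is ωB97M-V/def2-TZVP//B3LYP-D3(BJ)/def2-SVP in the gas phase, the energies are given in electronic energy and a barrier is counted from the separated molecules, unless something else is named. What does the bending cost? The electronic distortion energy of partner A at B3LYP-D3(BJ)/def2-SVP in the gas phase, 6.2 kcal/mol, and that of partner B, 5.2 kcal/mol, are about the same. Set against those costs stands an electronic interaction energy of -25.2 kcal/mol between the two distorted partners at the transition state at B3LYP-D3(BJ)/def2-SVP in the gas phase.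

How high is the saddle point? The calculation gives a barrier that comes to -8.8 kcal/mol in electronic energy above the separated molecules at ωB97M-V/def2-TZVP//B3LYP-D3(BJ)/def2-SVP in the gas phase. Beside it stands a barrier that comes to 3.4 kcal/mol in electronic energy above the complex of the two partners at ωB97M-V/def2-TZVP//B3LYP-D3(BJ)/def2-SVP in the gas phase. The minus sign means that the saddle point lies below the separated molecules, which first bind to a complex 12.2 kcal/mol below them.

Where does the step end? The two sides are separated by a reaction energy of -50.9 kcal/mol in electronic energy between the separate, relaxed molecules of the two sides at ωB97M-V/def2-TZVP//B3LYP-D3(BJ)/def2-SVP in the gas phase.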